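Notes on this one, reading the structures before anything else. The reactant `C[N:2](C)[C:6](=[O:7])[C:1](=O)NO` has two carbonyl carbons bonded directly to each other, C6 and C1. C6 bears the carbonyl oxygen O7 and the amide nitrogen N2, and N2 carries two methyl groups. C1 bears its own carbonyl oxygen, which has no label, and a second nitrogen that carries one hydrogen and a hydroxyl group. The whole step as drawn is `C[N:2](C)[C:6](=[O:7])[C:1](=O)NO>>[O+:7]#[C-:6].C[N:2](C)[C:1](=O)NO`. What is called its class here: steps of two public data sets, computed anew, whose bonds form, break and change in order between the same elements and in the same pattern as this one's.

Reading across the arrow, two bonds break and one forms. C1-C6, the bond between the two carbonyl carbons, breaks. N2-C6, the amide bond on the dimethylamino side, breaks as well. N2-C1 forms, a new bond between the dimethylamino nitrogen and the carbon on the hydroxyamino side. C6-O7 is a double bond as drawn in the reactant and a triple bond as drawn in `[C-:6]#[O+:7]`, carbon monoxide, where C6 bears a formal negative charge and O7 a formal positive charge. The other product, `C[N:2](C)[C:1](=O)NO`, is a urea: C1 now stands between two nitrogens and bears N2 as its new neighbour. The methyl groups, the hydroxyl group and the hydrogen on the second nitrogen are drawn the same on both sides, and each of the three molecules is neutral overall. At the saddle point, three of the four labelled atoms form a ring, and a bond that changes lies outside it.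

The geometries come from B3LYP-D3(BJ)/def2-SVP; the barriers, electronic energies in the gas phase, count from the minimum at the reactant end of the path. This step's barrier reads 69.4 kcal/mol at M06-2X/def2-TZVP and 69.5 kcal/mol at ωB97M-V/def2-TZVP, a move by +0.1 kcal/mol. Of its class 58 steps are computed alike: for them that move has a median of +0.1 kcal/mol, and eight of ten lie between -0.9 kcal/mol and +0.8 kcal/mol: this step lies inside that span. Between M06-2X/def2-TZVP and ωB97M-V/def2-TZVP the class's median move is small, +0.1 kcal/mol: on a next step of this class computed alike it is the allowance that counts: 1.0 kcal/mol around the barrier at M06-2X/def2-TZVP with the median added, as in eight of ten or more of these steps. On this step itself 69.4 kcal/mol with the median added gives 69.5 kcal/mol, 0.0 kcal/mol from the 69.5 kcal/mol at ωB97M-V/def2-TZVP: within that allowance; without the median added the miss is 0.1 kcal/mol; this step is itself among the 58 steps counted.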